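`[H]/N=[CH:2]/[NH:8]C.CO[C:7](C)=[CH2:4]`

Four atoms, C2, N8, C7 and C4, make up the ring in which the bonds change at the saddle point of this step: `[H]/N=[CH:2]/[NH:8]C.CO[C:7](C)=[CH2:4]>>[H]/N=[CH:2]/[CH2:4][C:7](C)(OC)[NH:8]C`. In this step a carbon-carbon bond forms, a carbon-nitrogen bond forms, a carbon-nitrogen bond breaks and a carbon-carbon double bond becomes a single bond; the steps of its class, steps that start from two molecules, taken from a public data set and computed anew, all share this pattern of bonds between the same elements. The sorting looks at the changing bonds and at which of them share an atom, at nothing beyond in the molecules; the members hold up to 10 non-hydrogen atoms. One molecule, `[H]/N=[CH:2]/[NH:8]C`, is an amidine. Its carbon C2 carries one hydrogen, a double bond to an imine nitrogen that bears a hydrogen, and a single bond to N8, and N8 carries a methyl group and one hydrogen. The other molecule, `[CH2:4]=[C:7](C)OC`, is an enol ether. Its double bond joins C4, a methylene end with two hydrogens, to C7, and C7 also carries a methyl group and a methoxy group. C2 and N8 lie in one reactant, C4 and C7 in the other, so each bond that forms joins the two molecules. C4-C2 forms between the methylene end and the amidine carbon, and C7-N8 forms between the substituted alkene carbon and the amine nitrogen. In the same step N8-C2 breaks and C7-C4 drops to a single bond. In the product, `[H]/N=[CH:2]/[CH2:4][C:7](C)([NH:8]C)OC`, C4 is a methylene group bonded to C2 and C7, and C2 bears this carbon where the amine nitrogen stood. C7 is now a saturated carbon with four different groups: methyl, methoxy, C4 and the methylamino nitrogen N8. The two barriers told here count from the separated molecules; in this class two molecules meet at the saddle point; all at B3LYP-D3(BJ)/def2-SVP, geometries and harmonic frequencies too, as ideal gases at 298.15 K and 1 atm each. Three terms lead from the electronic barrier to the free energy of activation: zero-point energy, thermal enthalpy, and minus the temperature times the entropy, each as a change. In free energy the barrier of this step reads 69.3 kcal/mol, in electronic energy 55.2 kcal/mol: they differ by the correction, +14.1 kcal/mol. By itself the entropy term is +14.5 kcal/mol: two molecules that moved freely are one unit at the saddle point, and that motion is now vibration. 210 steps counted for the class: a median correction of +14.1 kcal/mol, four in five between +12.6 kcal/mol and +15.5 kcal/mol; this step's correction lies inside that range. With only the electronic barrier of a further step in hand: add 14.1 kcal/mol, keep 1.5 kcal/mol as margin; at least four of five counted steps lay inside. Applied here the rule yields 69.3 kcal/mol, the calculation 69.3 kcal/mol; that leaves 0.0 kcal/mol, which is inside the margin.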